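Question: how does the barrier stand between two kinds of calculation, and among its like, for the step `C[C:7](C)([CH:2]=O)[C@H:1](C)O>>C[C:7](C)=[C:1](C)O.O=[CH2:2]`? Sorted by what happens to the bonds, this step stands with steps that start from one molecule, from two public data sets, recomputed alike, in which likewise a carbon-hydrogen bond forms, a carbon-carbon bond breaks, a carbon-hydrogen bond breaks and a carbon-carbon single bond becomes a double bond. For the class it counts which bonds change and which of them share an atom, nothing else in the molecule; no member has more than 10 non-hydrogen atoms.

C2-H1 has to be made, C1-H1 and C7-C2 have to be broken, and C7-C1 rises to a double bond. The reactant is a beta-hydroxy aldehyde in which C7 joins C1 to C2. C1 is a stereocentre and bears a methyl group, a hydroxyl group and H1 beside its bond to C7. C7 is a quaternary carbon, with two methyl groups beside its bonds to C1 and C2. C2 is the aldehyde carbon, doubly bonded to oxygen and carrying a hydrogen of its own. At the saddle point C1, C7, C2 and H1 form a ring of four atoms. The one molecule gives two products. The first is an enol, whose new double bond joins C7, with its two methyl groups, to C1, with its methyl and hydroxyl groups. The second is formaldehyde, in which C2 now bears the former H1 beside its own hydrogen and the oxygen.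

Geometries from B3LYP-D3(BJ)/def2-SVP; on them electronic energies in the gas phase, barriers from the minimum at the reactant end of the path. This step's barrier is 63.0 kcal/mol at M06-2X/def2-TZVP and 62.4 kcal/mol at ωB97M-V/def2-TZVP: it moves by -0.6 kcal/mol. Its class, 309 steps computed alike, has a median of +0.2 kcal/mol for that change, with eight of ten from -1.6 kcal/mol to +1.3 kcal/mol: this step lies inside that span. A small median move, +0.2 kcal/mol: the allowance is what to mind; take the barrier at M06-2X/def2-TZVP of a next step computed alike and add the median of its class; the barrier at ωB97M-V/def2-TZVP should lie within 1.8 kcal/mol of that: the sum lay that near in eight of ten or more of the steps counted. This step itself: 63.0 kcal/mol at M06-2X/def2-TZVP against 62.4 kcal/mol at ωB97M-V/def2-TZVP, 0.6 kcal/mol apart; with the median added 63.2 kcal/mol, 0.8 kcal/mol apart: within the allowance; here the barrier at M06-2X/def2-TZVP taken as it is lies nearer than the sum. The 309 steps counted include this step.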